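Let us start with what the forecaster had on the desk, and what it lacked. It had the two drawn structures, `Cc1c[cH:8][nH:3]c1` and `CC1=C[NH2+][C-]=C1`, the list of bonds that change, and the question. It had no energy, no length and no frequency from any calculation. You are in the same position for the next few minutes, so read the drawing with me.

What happens on paper? The ring has five atoms, and N3 is directly bonded to C8. H8 starts on C8. The bond C8-H8 breaks and the bond N3-H8 forms. N3 already carries one hydrogen, so in the product it carries two and bears a formal positive charge, while C8 bears a formal negative charge. The methyl group sits on a ring carbon that is bonded to neither N3 nor C8. The three reacting atoms N3, C8 and H8 make a ring of three atoms at the transition state.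

How did the forecast run from there? The forecaster reasoned that the product would pay for separated charges on two neighbouring atoms. It thought that the methyl group could offer next to nothing to offset this. The forecaster pictured the migrating hydrogen bridging two atoms that are already bonded to each other, and it expected both partial bonds to be stretched there. Such a shift should be costly in itself, the forecaster argued, and the costly product should push the barrier up further. The forecaster inferred that the transition state would lie on the product side. It expected the hydrogen to stand closer to the nitrogen than to the carbon at that point. The breaking bond should then be clearly stretched, and the forming bond should still be longer than its final value.

Now the calculation, geometry before energy. Where does the hydrogen begin and end? The calculation gives C8-H8 at 1.09 Å at the reactant end of the path, and it gives N3-H8 at 1.03 Å at the product end of the path. Where is it in between? At the saddle point the calculation finds N3-H8 at 1.18 Å and C8-H8 at 1.42 Å at the transition state. The motion across that point has a single imaginary frequency of 1379i cm-1.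

Lengths are one way to follow a bond; bond orders are another. A word on terms: by bond order is meant the Wiberg bond order in the IAO basis, by charge the IAO charge, at B3LYP-D3(BJ)/def2-SVP. On that scale the calculation gives N3-H8 with a bond order of 0.52 at the transition state and C8-H8 with a bond order of 0.34. How far along is that? The two forming and breaking bonds have made 62% of their change in bond order on average. As for the two bonds relative to each other, at the transition state, C8-H8 and N3-H8 are about equally far along. As for the course of the path, the path has a single stage.

What about the charges on the migrating hydrogen and the carbon it leaves? The calculation puts H8 with a charge of 0.14 e at the reactant end of the path and C8 with a charge of -0.10 e. At the saddle point it puts H8 with a charge of 0.28 e at the transition state and C8 with a charge of -0.32 e.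

Now you need an energy, and with it a convention: barriers are counted from the minimum at the reactant end of the path; unless something else is named they are given in electronic energy, in the gas phase, at ωB97M-V/def2-TZVP//B3LYP-D3(BJ)/def2-SVP. How high is the climb? The calculation gives a barrier of 87.6 kcal/mol in electronic energy above the minimum at the reactant end of the path at ωB97M-V/def2-TZVP//B3LYP-D3(BJ)/def2-SVP in the gas phase. For the step as a whole it gives a reaction energy of 73.8 kcal/mol in electronic energy between the minima at the two ends of the path at ωB97M-V/def2-TZVP//B3LYP-D3(BJ)/def2-SVP in the gas phase.

That leaves the four guesses, one at a time. On the height: the blind forecast of 68.0 kcal/mol for the barrier in electronic energy above the minimum at the reactant end of the path at ωB97M-V/def2-TZVP//B3LYP-D3(BJ)/def2-SVP in the gas phase came out 19.6 kcal/mol too low. On the forming bond: the blind forecast of 1.27 Å for N3-H8 at the transition state came out 0.09 Å too long, which counts as a hit. On the breaking bond: the forecast of 1.40 Å for C8-H8 came out 0.02 Å too short, which counts as a hit. On where the saddle point lies along the path: the blind forecast that the transition state would be late holds: the transition state is late.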